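The forecaster thought at once of a hydrogen shift around a ring, coupled to the cleavage of a carbon-carbon bond. Let us put the structure on the board and see what that means. We have `C[CH:7]([CH:2]=[O:9])[CH:5](C)[NH2:6]`, an aldehyde with an amino group two carbons away from the carbonyl carbon. The products are `[H]/[N:6]=[CH:5]\C` and `C/[CH:7]=[CH:2]\[OH:9]`, an imine and an enol. We can read the bookkeeping straight off the drawings. O9-H6 forms. N6-H6 breaks. C5-C7 breaks, and the molecule falls into two fragments. C5-N6 rises to a double bond, C2-C7 rises to a double bond, and C2-O9 drops to a single bond. Going round, we count H6, N6, C5, C7, C2 and O9, so the reacting atoms close a ring of six.

Now the forecaster's reasoning, before we look at any number. The forecaster reasoned that such a fragmentation should be costly, because a strong carbon-carbon single bond has to go while the new pi bonds would form only late. It mistook the bond from nitrogen to hydrogen for the weaker one, though it is in fact stronger than the carbon-carbon bond, and reasoned that this supposed weakness and a reasonably stable imine should keep the cost from going higher still. The methyl groups on C5 and C7 were expected to help by stabilising the developing double bonds. The forecaster judged that imine plus enol should lie above the amino aldehyde in energy, so it expected a transition state that looks like the products. On the same argument the hydrogen was expected to sit closer to oxygen than to nitrogen at the saddle point, with both of its bonds stretched beyond their normal lengths.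

What does the calculation give for the geometry? We begin with where the bonds start. In the starting minimum we find an N6-H6 distance of 1.02 Å at the reactant end of the path and a C5-C7 distance of 1.58 Å. At the saddle point the calculation gives lengths of 1.38 Å for O9-H6 and 1.15 Å for N6-H6 and 2.63 Å for C5-C7 at the transition state. So the guess that the hydrogen would sit closer to oxygen than to nitrogen does not hold. For reference, the finished enol shows an O9-H6 distance of 0.99 Å at the product end of the path.

Lengths are one view of the ring, and bond orders are another. A word on definitions for our colleagues: the bond orders are of Wiberg's kind, in the IAO basis and the charges are IAO charges, at B3LYP-D3(BJ)/def2-SVP. For the carbon-carbon bond the calculation says that C5-C7 has covered 77% of the way to its product bond order at the transition state. For the hydrogen, N6-H6 has covered 40% of the way to its product bond order, and O9-H6 has covered 37% of the way to its product bond order. Comparing the two breaking bonds, the bond order of C5-C7 at the transition state, 0.21, is smaller than that of N6-H6, 0.61. The calculation also gives a bond order of 1.57 for C5-N6 at the transition state and a bond order of 1.54 for C2-C7, which are the two bonds that end up double in the fragments. Over the whole ring, the three forming and breaking bonds have made 51% of their change in bond order on average. As for the shape of the path, along the path the bonds change in one stage.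

How does the charge sit while this goes on? On the oxygen the calculation gives a charge of -0.39 e on O9 at the reactant end of the path and then a charge of -0.53 e on O9 at the transition state. On the nitrogen it gives a charge of -0.54 e on N6 at the reactant end of the path and a charge of -0.39 e on N6 at the transition state.

Now we can ask how high the saddle point lies. The convention comes before any value: energies are given in electronic energy at ωB97M-V/def2-TZVP//B3LYP-D3(BJ)/def2-SVP in the gas phase, unless something else is named, and a barrier is counted from the minimum at the reactant end of the path. With three functionals on one geometry, the same saddle point gives a barrier in electronic energy above the minimum at the reactant end of the path in the gas phase of 34.5 kcal/mol at B3LYP-D3(BJ)/def2-SVP, 41.0 kcal/mol at M06-2X/def2-TZVP and 42.3 kcal/mol at ωB97M-V/def2-TZVP. Between the two ends, the calculation gives a reaction energy of 19.3 kcal/mol in electronic energy between the minima at the two ends of the path at ωB97M-V/def2-TZVP//B3LYP-D3(BJ)/def2-SVP in the gas phase.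

We go through the items one at a time. On the barrier: the blind forecast of 42.0 kcal/mol for the barrier in electronic energy above the minimum at the reactant end of the path at ωB97M-V/def2-TZVP//B3LYP-D3(BJ)/def2-SVP in the gas phase came out 0.3 kcal/mol too low, which counts as a hit. On the bond to oxygen: the blind forecast of 1.25 Å for O9-H6 at the transition state came out 0.13 Å too short, which counts as a hit. On the bond to nitrogen: the forecast of 1.30 Å for N6-H6 came out 0.15 Å too long, which counts as a hit. On the place of the saddle point along the path: the blind forecast that the transition state would be late does not hold: the transition state is central.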